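`C[C:4](=[CH2:6])[C:8](F)=[CH2:1].COC(=O)[CH:3]=[O:2]>>COC(=O)[C@H:3]1[CH2:6][C:4](C)=[C:8](F)[CH2:1][O:2]1`

Of the atoms in the aldehyde group beside the ester, and of the two methylene ends of the diene, whose charge turns more negative than any other on the way to the transition state?

As drawn, a butadiene bearing one methyl group and one fluorine meets an aldehyde that sits next to a methyl ester. A six-membered ring with one oxygen results. The bonds C6-C3 and C1-O2 form.

The diene is `C[C:4](=[CH2:6])[C:8](F)=[CH2:1]`, the aldehyde is `COC(=O)[CH:3]=[O:2]`, and the ring ether is `COC(=O)[C@H:3]1[CH2:6][C:4](C)=[C:8](F)[CH2:1][O:2]1`. In the calculation, at the reactant end of the path the two partners lie side by side in one complex.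

In e, and in the order reactant end of the path, transition state, product end, the labelled atoms bear these IAO charges, at B3LYP-D3(BJ)/def2-SVP: C6 -0.30, -0.29, -0.26; C4 0.02, 0.04, -0.04; C8 0.28, 0.25, 0.25; C1 -0.34, -0.16, -0.06; C3 0.22, 0.10, 0.05; O2 -0.33, -0.41, -0.39.

C3 is the aldehyde carbon, joined to the ester group on one side and doubly bonded to O2 on the other; on the way to the transition state C3 has become more negative by 0.12 e: the largest such shift among the labelled atoms.

C1 is the methylene end next to the fluorine-bearing carbon C8, and it is the carbon that meets the aldehyde oxygen; the largest shift toward positive charge among the labelled atoms on the way to the transition state is C1's: 0.18 e.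

Most of the shift in charge on the labelled atoms is done by the transition state.

The Wiberg bond orders (IAO basis, at B3LYP-D3(BJ)/def2-SVP) of the bonds that change, again at the reactant end of the path, the transition state and the product end: C6-C3 0.01, 0.44, 0.97; C1-O2 0.01, 0.38, 0.96; C4-C8 1.04, 1.34, 1.78; C6-C4 1.84, 1.39, 1.01; C8-C1 1.84, 1.42, 1.00; C3-O2 1.94, 1.44, 0.97.

In the mode that belongs to the single imaginary frequency of 499i cm-1 at the transition state, C6-C3 and C1-O2 share the stretching of the two forming bonds about evenly: 52% and 48%.

Reactant end of the path, transition state, product end: in that order, the sum of the Wiberg orders of the changing bonds that end at one atom: C3 (C6-C3 and C3-O2): 1.95, 1.88, 1.94, all three within 0.10 of each other; C1 (C1-O2 and C8-C1): 1.85, 1.80, 1.96, the transition state's neither the lowest nor the highest of the three by as much as 0.10.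

For the ring closure through C6-C3 and C1-O2 in the exo arrangement, the calculation gives a 20.7 kcal/mol barrier in electronic energy above the separated molecules at ωB97M-V/def2-TZVP//B3LYP-D3(BJ)/def2-SVP in the gas phase.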